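The question is how high the barrier of the step below stands at each of six levels of theory, all of them sharing one set of geometries. The drawn reaction `C/[N:7]=[C:8](\C)[O:9][C:3](=O)c1cccc([N+](=O)[O-])c1>>C[N:7]([C:8](C)=[O:9])[C:3](=O)c1cccc([N+](=O)[O-])c1` names the bonds: N7-C3 has to form and O9-C3 has to break. C3 is the carbonyl carbon that carries the nitrophenyl ring. On the left it is bonded to O9, and O9 is bonded to C8. On the right it is bonded to N7, which then has three carbon neighbours: its methyl carbon, C8 and C3. C8 carries its methyl group on both sides. C8-O9 rises to a double bond and C8-N7 drops to a single bond, and O9 ends as the carbonyl oxygen on C8. As drawn, from left to right, this step is a Mumm rearrangement.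

The saddle point and the minima on both sides were optimised at B3LYP-D3(BJ)/def2-SVP in gas phase, and every other level is a single point on those geometries. How high is the barrier at the geometry's own level? What does each other level give for the same saddle point? What reaction energy goes with each level? How far does each barrier stand from the one at the geometry's own level?

What follows is electronic energy at B3LYP-D3(BJ)/def2-SVP in the gas phase wherever nothing else is named, with each barrier counted from the reactant at its lowest located minimum. For the climb from `C/N=C(\C)OC(=O)c1cccc([N+](=O)[O-])c1` to the saddle point, the calculation gives a 19.9 kcal/mol barrier in electronic energy above the reactant at its lowest located minimum at B3LYP-D3(BJ)/def2-SVP in the gas phase. The second level brings a 21.3 kcal/mol barrier in electronic energy above the reactant at its lowest located minimum at B3LYP/6-31G(d)//B3LYP-D3(BJ)/def2-SVP in the gas phase. The third level yields a 19.8 kcal/mol barrier in electronic energy above the reactant at its lowest located minimum at B3LYP-D3(BJ)/def2-TZVP//B3LYP-D3(BJ)/def2-SVP in the gas phase. For the fourth level, the same saddle point comes out with a 23.6 kcal/mol barrier in electronic energy above the reactant at its lowest located minimum at M06-2X/6-31G(d)//B3LYP-D3(BJ)/def2-SVP in the gas phase. The fifth level has a 20.4 kcal/mol barrier in electronic energy above the reactant at its lowest located minimum at ωB97M-V/def2-TZVP//B3LYP-D3(BJ)/def2-SVP in the gas phase. The sixth level closes the series with a 20.3 kcal/mol barrier in electronic energy above the reactant at its lowest located minimum at ωB97X-D/def2-SVP//B3LYP-D3(BJ)/def2-SVP in the gas phase.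

Now the reaction energies, from `C/N=C(\C)OC(=O)c1cccc([N+](=O)[O-])c1` to `CC(=O)N(C)C(=O)c1cccc([N+](=O)[O-])c1`, with the levels in the same sequence. The step comes with a reaction energy of -14.7 kcal/mol in electronic energy between the separate, relaxed molecules of the two sides at B3LYP-D3(BJ)/def2-SVP in the gas phase. The second level brings a reaction energy of -10.5 kcal/mol in electronic energy between the separate, relaxed molecules of the two sides at B3LYP/6-31G(d)//B3LYP-D3(BJ)/def2-SVP in the gas phase. The third level yields a reaction energy of -13.4 kcal/mol in electronic energy between the separate, relaxed molecules of the two sides at B3LYP-D3(BJ)/def2-TZVP//B3LYP-D3(BJ)/def2-SVP in the gas phase. The fourth level has a reaction energy of -12.2 kcal/mol in electronic energy between the separate, relaxed molecules of the two sides at M06-2X/6-31G(d)//B3LYP-D3(BJ)/def2-SVP in the gas phase. The fifth level gives a reaction energy of -13.1 kcal/mol in electronic energy between the separate, relaxed molecules of the two sides at ωB97M-V/def2-TZVP//B3LYP-D3(BJ)/def2-SVP in the gas phase. The sixth level ends with a reaction energy of -15.5 kcal/mol in electronic energy between the separate, relaxed molecules of the two sides at ωB97X-D/def2-SVP//B3LYP-D3(BJ)/def2-SVP in the gas phase.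

That leaves the gap between each single point and the geometry's own level, taken barrier by barrier. For the second level, in electronic energy in the gas phase, the change from B3LYP-D3(BJ)/def2-SVP to B3LYP/6-31G(d)//B3LYP-D3(BJ)/def2-SVP raises the barrier, counted from the reactant at its lowest located minimum, by 1.5 kcal/mol. For the third level, in electronic energy in the gas phase, the change from B3LYP-D3(BJ)/def2-SVP to B3LYP-D3(BJ)/def2-TZVP//B3LYP-D3(BJ)/def2-SVP moves the barrier, counted from the reactant at its lowest located minimum, by 0.1 kcal/mol, which counts as about the same. For the fourth level, in electronic energy in the gas phase, the change from B3LYP-D3(BJ)/def2-SVP to M06-2X/6-31G(d)//B3LYP-D3(BJ)/def2-SVP raises the barrier, counted from the reactant at its lowest located minimum, by 3.8 kcal/mol. For the fifth level, in electronic energy in the gas phase, the change from B3LYP-D3(BJ)/def2-SVP to ωB97M-V/def2-TZVP//B3LYP-D3(BJ)/def2-SVP moves the barrier, counted from the reactant at its lowest located minimum, by 0.6 kcal/mol, which counts as about the same. For the sixth level, in electronic energy in the gas phase, the change from B3LYP-D3(BJ)/def2-SVP to ωB97X-D/def2-SVP//B3LYP-D3(BJ)/def2-SVP moves the barrier, counted from the reactant at its lowest located minimum, by 0.4 kcal/mol, which counts as about the same.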